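`C[N+:2](=[CH2:6])[CH2-:4].COC(=O)C[C:1](C)=[CH2:5]`

What does exchanging the group on C1 of the alkene do to the barrier and the transition state of this cycloaddition? The dipole `C[N+:2](=[CH2:6])[CH2-:4]` is common to both reactions, with N2 between the methylene ends C4 and C6. The alkene `COC(=O)C[C:1](C)=[CH2:5]` carries a methyl group and a (methoxycarbonyl)methyl group on C1, and C5 is a bare methylene end. The alkene `C[C:1](C1OCCO1)=[CH2:5]` has the same methyl group on C1, with a 1,3-dioxolan-2-yl group beside it. The reaction of the first pair is drawn as `C[N+:2](=[CH2:6])[CH2-:4].COC(=O)C[C:1](C)=[CH2:5]>>COC(=O)C[C@:1]1(C)[CH2:4][N:2](C)[CH2:6][CH2:5]1`. Two bonds form, C6-C5 and C4-C1, and they close a ring of five atoms. C1 gains a bond in this step, and the changed group sits directly on it.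

The forecaster reasoned that the ester-bearing chain would be small at its point of attachment and that its carbonyl oxygen would find a favourable contact near the nitrogen. The forecaster expected the rigid branched dioxolane ring to press against the dipole as the bond to C1 developed. The two ring oxygens should help slightly by withdrawing electron density from C1, but the forecaster judged that this help would weigh less than the pressure of the ring. The forecaster concluded that the (methoxycarbonyl)methyl member would have the lower barrier by a small margin.

What follows is electronic energy at ωB97M-V/def2-TZVP on geometries from B3LYP-D3(BJ)/def2-SVP in the gas phase, with each barrier counted from the separated molecules, wherever nothing else is named. The members are compared by their endo transition states, and the exo ones are left out. The blind forecast that the (methoxycarbonyl)methyl member would have the lower barrier does not hold: the barrier in electronic energy above the separated molecules at ωB97M-V/def2-TZVP//B3LYP-D3(BJ)/def2-SVP in the gas phase for the 1,3-dioxolan-2-yl member, -1.0 kcal/mol, is lower than that for the (methoxycarbonyl)methyl member, 0.8 kcal/mol. As for the margin, the blind forecast of 1.5 kcal/mol for the gap by which the (methoxycarbonyl)methyl member would lie below the other, both barriers taken in electronic energy above the separated molecules at ωB97M-V/def2-TZVP//B3LYP-D3(BJ)/def2-SVP in the gas phase, came out 3.3 kcal/mol too large. Set side by side, the barrier in electronic energy above the separated molecules at ωB97M-V/def2-TZVP//B3LYP-D3(BJ)/def2-SVP in the gas phase of the 1,3-dioxolan-2-yl member lies 1.8 kcal/mol below that of the (methoxycarbonyl)methyl member.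

Bond orders are Wiberg bond orders in the IAO basis, at B3LYP-D3(BJ)/def2-SVP. The bond to ask about now is C4-C1, which ends on the atom that carries the changed group. Here the calculation finds that C4-C1 at the transition state of the 1,3-dioxolan-2-yl member, 2.58 Å, is longer than that bond at the transition state of the (methoxycarbonyl)methyl member, 2.51 Å. The other forming bond is C6-C5, at the methylene end of the alkene. The two members are about the same in the C6-C5 distance, the mean share of their change in bond order that the two forming bonds have made and the synchronicity, all at the transition state. Taking each member alone, C6-C5 at the transition state of the (methoxycarbonyl)methyl member, 2.50 Å, and C4-C1, 2.51 Å, are about the same, while C4-C1 at the transition state of the 1,3-dioxolan-2-yl member, 2.58 Å, is longer than C6-C5, 2.50 Å. By bond order, C6-C5 and C4-C1 are about equally far along at the transition state of the (methoxycarbonyl)methyl member, and at the transition state of the 1,3-dioxolan-2-yl member, C6-C5 and C4-C1 are about equally far along. The transition state is early in both members.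

The step ends at the ring products `COC(=O)C[C@@]1(C)CCN(C)C1` and `CN1CC[C@](C)(C2OCCO2)C1`, and the reaction energy in electronic energy between the separate, relaxed molecules of the two sides at ωB97M-V/def2-TZVP//B3LYP-D3(BJ)/def2-SVP in the gas phase for the (methoxycarbonyl)methyl member, -75.2 kcal/mol, and that for the 1,3-dioxolan-2-yl member, -75.5 kcal/mol, are about the same. The barrier in electronic energy above the separated molecules at B3LYP-D3(BJ)/def2-SVP in the gas phase for the (methoxycarbonyl)methyl member, -2.5 kcal/mol, is higher than that for the 1,3-dioxolan-2-yl member, -4.3 kcal/mol.

Does the C4-C1 distance at the transition state go along with the barrier in this pair?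

In this pair the lower barrier in electronic energy above the separated molecules at ωB97M-V/def2-TZVP//B3LYP-D3(BJ)/def2-SVP in the gas phase goes with the longer C4-C1 distance at the transition state.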